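`Br[C:6]#[N+:2][O-:5].CC/[CH:7]=[CH:1]/[N+](=O)[O-]>>CC[C@@H:7]1[O:5][N:2]=[C:6](Br)[C@H:1]1[N+](=O)[O-]`

`Br[C:6]#[N+:2][O-:5].CC(C)(C)/[CH:7]=[CH:1]/[N+](=O)[O-]>>CC(C)(C)[C@H:7]1[O:5][N:2]=[C:6](Br)[C@@H:1]1[N+](=O)[O-]`

The two reactions shown share their class: either one, taken from left to right as drawn, is a 1,3-dipolar cycloaddition of a nitrile oxide to an alkene.

Both left-hand sides hold the same nitrile oxide, a chain of bromine, C6, N2 and O5 with a triple bond between C6 and N2, a positive formal charge on N2 and a negative one on O5. Its partner in each case is an alkene with a double bond between C1 and C7 and a nitro group on C1. The one change between the two reactions lies on C7: the ethyl member carries an ethyl group there, the tert-butyl member a tert-butyl group. Each right-hand side is a single molecule built on a five-membered ring of C1, C6, N2, O5 and C7. That ring has two bonds absent from the left-hand side: C6-C1 forms, and O5-C7 forms. C1-C7 drops to a single bond, and C6-N2 is drawn as a double bond in the ring. The formal charges on N2 and O5 are gone. On both sides the changed group stands directly on an atom whose bonds change: on the left on the alkene carbon C7, on the right on the ring carbon C7, which now holds the new bond to O5. It stands one atom away from C1.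

The four numbers rest on the structures optimised at B3LYP-D3(BJ)/def2-SVP; gas phase and electronic energy are common to the four reaction energies; two reaction energies within 1.0 kcal/mol of each other are too close to call; otherwise the more negative one is named as the lower; right-hand side less left-hand side, taken between the separate, relaxed molecules of the two sides: that is either member's reaction energy. Taken at B3LYP-D3(BJ)/def2-SVP, the reaction energy is -47.5 kcal/mol in the ethyl member's case and -49.2 kcal/mol in the tert-butyl member's; the two differ by 1.7 kcal/mol, with the tert-butyl member the lower. At B3LYP-D3(BJ)/def2-TZVP the ethyl member shows a reaction energy of -43.5 kcal/mol, the tert-butyl member one of -44.2 kcal/mol; the two differ by 0.7 kcal/mol: too close to call. Run the tert-butyl member's reaction forwards and the ethyl member's backwards, on paper: the energy of that exchange is the tert-butyl member's reaction energy less the ethyl member's. The ethyl member's reaction energy shifts by +4.0 kcal/mol between B3LYP-D3(BJ)/def2-SVP and B3LYP-D3(BJ)/def2-TZVP; the tert-butyl member's shifts by +5.0 kcal/mol; the difference between the two changes by 1.0 kcal/mol, from -1.7 kcal/mol to -0.7 kcal/mol. From 961 reactions of this class 865 pairs were formed and counted: one reaction energy shifts by 4.4 kcal/mol and a pair's difference by 0.5 kcal/mol (median sizes); in eight pairs out of ten the difference changes by 0.9 kcal/mol at most; 624 pairs can be ranked at B3LYP-D3(BJ)/def2-SVP, and at B3LYP-D3(BJ)/def2-TZVP the ranking is unchanged in 541, reversed in none and lost, as too close, in 83; that count includes this pair. On a further pair from this class, the difference at B3LYP-D3(BJ)/def2-SVP is kept as the estimate at B3LYP-D3(BJ)/def2-TZVP, with 0.9 kcal/mol either way covering eight cases out of ten; the lower member stays the lower in 541 of 624 pairs that can be ranked; for a single reaction energy the median shift is 4.4 kcal/mol, two times the difference's 0.5 kcal/mol or more; agreement between the two settings is counted; the accuracy of either level is a separate matter. This pair: a change of 1.0 kcal/mol in the difference, outside the 0.9 kcal/mol that covers eight pairs in ten; the tert-butyl member lies lower at B3LYP-D3(BJ)/def2-SVP, while at B3LYP-D3(BJ)/def2-TZVP no lower member can be named.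

How often such an estimate holds was counted on some computed cases of the class; for further cases it may hold less often.

B3LYP-D3(BJ)/def2-TZVP puts the reaction energies too high: on the same geometries ωB97M-V/def2-TZVP gives -54.2 kcal/mol for the ethyl member and -55.5 kcal/mol for the tert-butyl member.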